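Start at the reactant end of the path, with two separate molecules and every bond as drawn: `[CH:8]#[N+:3][S-:4].COC(=O)[C:6]#[N:5]>>COC(=O)[c:6]1[s:4][n:3][cH:8][n:5]1`. As a synthetic chemist, I want to read the left molecule, `[CH:8]#[N+:3][S-:4]`, atom by atom. C8 carries one hydrogen and a triple bond to N3. N3 bears a formal plus charge, and S4, bonded to N3, bears a formal minus charge. The right molecule, `COC(=O)[C:6]#[N:5]`, has the ester group on C6, and C6 has a triple bond to N5.

Two bonds form. C8-N5 links the end carbon of the left molecule to the nitrogen of the right one. S4-C6 links the sulfur of the left molecule to the carbon of the right one. C8-N3 and N5-C6 are the two triple bonds on the left of the equation.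

The product, `COC(=O)[c:6]1[s:4][n:3][cH:8][n:5]1`, has a five-membered ring. Going round it, C6 is joined to S4, S4 to N3, N3 to C8, C8 to N5, and N5 back to C6. C6 still carries the ester group and C8 still carries its hydrogen. Every heavy atom of both molecules ends up in this one structure, and the formal charges of the left molecule are gone from the drawing.

As drawn, from left to right, this step is a 1,3-dipolar cycloaddition of a nitrile sulfide to a nitrile.

Numbers come next, and their terms need stating. Throughout, barriers are counted from the complex of the two partners; unless something else is named they are given in electronic energy, in the gas phase, at B3LYP-D3(BJ)/def2-SVP. Also, bond orders are Wiberg bond orders in the IAO basis and charges are IAO charges.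

Watch the atom pairs C8 and N5, and S4 and C6. 1% into the stretch of the path in which the bonds change, the electronic energy at B3LYP-D3(BJ)/def2-SVP in the gas phase stands at 4.6 kcal/mol above the complex of the two partners; C8-N5 is 2.43 Å long (bond order 0.08), S4-C6 is 2.94 Å long (0.07).

Where, on the way to C8-N5 and S4-C6, does the transition state lie? The transition state comes at 27% of the stretch of the path in which the bonds change.

How far have the changes at these bonds come at that transition state? Judged by how far the bond changes have come at the transition state, 21% on average (under 40% early, over 60% late), the transition state is early; the per cent of the stretch says where it lies on the way, which is another measure.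

How high is the transition state that stands between the two molecules and the ring? The calculation finds a barrier in electronic energy above the complex of the two partners at B3LYP-D3(BJ)/def2-SVP in the gas phase that comes to 8.8 kcal/mol, and beside it stands a barrier in electronic energy above the complex of the two partners at ωB97M-V/def2-TZVP//B3LYP-D3(BJ)/def2-SVP in the gas phase that comes to 11.6 kcal/mol.

For C8-N5 and S4-C6, the path runs in one stage.

Now look again at C8-N5 and S4-C6. 97% into the stretch of the path in which the bonds change, the electronic energy at B3LYP-D3(BJ)/def2-SVP in the gas phase stands at 43.0 kcal/mol below the complex of the two partners; C8-N5 is 1.38 Å long (bond order 1.21), S4-C6 is 1.86 Å long (1.08).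

The point at 97% of that stretch is not the path's end: its energy stands 9.9 kcal/mol above the minimum at the product end of the path. The step has a -52.9 kcal/mol reaction energy in electronic energy between the minima at the two ends of the path at B3LYP-D3(BJ)/def2-SVP in the gas phase.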